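`n1(cncc1)CC[CH2:7][N:6]([c:3]1sc2c([n:5]1)c(F)cc(F)c2)[C:2]([c:1]1cccs1)=[O:4]`

Start with C2-N6, the bond that turns in this molecule:

`n1(cncc1)CC[CH2:7][N:6]([c:3]1sc2c([n:5]1)c(F)cc(F)c2)[C:2]([c:1]1cccs1)=[O:4]`

On the carbon side, C2 carries O4 and, through C1, the thiophene ring. On the nitrogen side, N6 carries C3 of the fluorinated benzothiazole and C7, which opens a chain ending in an imidazole ring. The step is a turn around the carbon-nitrogen bond in an N-aryl amide. Read the drawing first, before any figure appears. Both energies and geometries rest on a neural network potential, OrbMol v2.

The forecaster was given the drawing, the type of step and a note on the start, and no number. It judged C2-N6 a weak amide link, with the lone pair on N6 pulled both by the carbonyl and by the electron-poor fluorinated benzothiazole, whose C3 sits between ring nitrogen and ring sulfur, almost as in an imide. It reasoned that the thiophene fed the carbonyl and eased its demand on N6, and that crowding in both planar forms lifted the start a little, which placed the barrier well below that of a dialkyl amide. At the outset it pictured the bicyclic ring lying in the amide plane with its sulfur against O4, a favourable contact, while the thiophene faced the flexible chain tolerably. At the finish it saw the chain beside O4 and the aromatic rings facing each other, which lost that contact and forced twisting that ring stacking only partly repaid, and it put the finish somewhat above the start. At the top it pictured N6 losing its overlap with the carbonyl and pyramidalising somewhat, with the axis stretching.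

Now to the calculation. OrbMol v2 approximates ωB97M-V/def2-TZVPD. At the outset C3 stands on the side of O4, and at the finish C7 does. How much does that exchange cost you? Barriers start from the starting minimum, in gas-phase electronic energy. You face a climb of 9.3 kcal/mol to the saddle point. A single initial conformer underlies the barrier. On the barrier the forecaster offered 12.5 kcal/mol, which is 3.2 kcal/mol too high.

And the far side? The step ends 2.8 kcal/mol above its start, which leaves 6.5 kcal/mol for the reverse step. For end minus start the guess came to 1.5 kcal/mol, 1.3 kcal/mol too low.

What happens at the axis? At the top C2-N6 is 1.45 Å; it is 1.38 Å at the outset and 1.39 Å at the finish. The guess for the axis at the saddle point, 1.46 Å, lay 0.01 Å too long.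

How does the motion run? At the outset the dihedral angle O4-C2-N6-C7 is about 170°, at the top 76°, at the finish about 20°. The torsion O4-C2-N6-C3 reads -71° at the top, against about -5° at the outset and about -160° at the finish. At the top both groups on N6 lean toward O4, one on each face of the carbonyl plane. What does the nitrogen do? The sum of the three bond angles at N6 reads about 350° at the top, against 360° at the outset and 360° at the finish. The tilt about N6-C3, counted from flat, goes from about 0° at the outset to about 25° at the top and to about 30° at the finish. And the carbonyl? C2-O4 runs from 1.22 Å at the outset to 1.20 Å at the top and to 1.21 Å at the finish. C2-C1 turns as well on the way. C2-C1 is 1.49 Å at the outset, 1.46 Å at the top and 1.48 Å at the finish. Only one of the two ways over the top was calculated.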